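No bond between previously unbonded atoms has to be made in `CC[n:2]1[n:3][c:4](-c2ccccc2F)[o:5][c:6]1=O>>CC[N-:2][N+:3]#[C:4]c1ccccc1F.O=[C:6]=[O:5]`; the two bonds to be broken are C4-O5 and N2-C6, and with their cleavage the ring opens and two separate molecules leave. The starting molecule is a neutral five-membered ring of two nitrogens, two carbons and one oxygen. N2 is joined to N3 and C6 in the ring and carries an ethyl group outside it. N3 has a double bond to C4 and bears no substituent. C4 is joined to O5 in the ring and carries a phenyl group with a fluorine on the ortho carbon, the ring carbon next to the one attached to C4. O5 links C4 to C6, and C6 carries a carbonyl oxygen outside the ring. One product is carbon dioxide: C6-O5 rises to a double bond, and C6 now bears two doubly bonded oxygens. The other product is a nitrile imine, an open chain in which C4-N3 rises to a triple bond, N3 bears a formal positive charge and N2 a formal negative charge.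

Of this reaction's class 47 reactions are computed by us and summarised on a card (the numbers of one class's reactions, counted together); each is, as drawn, a loss of carbon dioxide from a 1,3,4-oxadiazol-2(3H)-one to a nitrile imine; they all start from a 3-methyl-1,3,4-oxadiazol-2-one with an aryl or hetaryl group at position 5, a 3-ethyl-1,3,4-oxadiazol-2-one with an aryl or hetaryl group at position 5, or a 5-methyl-1,3,4-oxadiazol-2-one with an aryl or hetaryl group on nitrogen 3. All energies here are electronic, at ωB97M-V/def2-TZVP//B3LYP-D3(BJ)/def2-SVP in the gas phase, and a barrier is measured from the minimum at the reactant end of the path. With 60.2 kcal/mol as their median, eight of ten of the card's barriers fall between 58.5 kcal/mol and 62.3 kcal/mol. On its own members, one left out at a time, the card's estimate errs by 1.3 kcal/mol on the mean and stays within two kcal/mol for 79% of them. Without this reaction in the count the card's median, its estimate, is 60.2 kcal/mol. For this reaction the calculation gives a barrier of 59.4 kcal/mol. Among the card's barriers this one lies inside the span that holds eight of ten. By 0.8 kcal/mol the estimate is too high: a miss smaller than the card's mean error, 1.3 kcal/mol. At the saddle point, C4-O5 spans 2.28 Å to 2.48 Å over the card's middle eight tenths, is estimated at 2.46 Å and calculated at 2.48 Å; N2-C6 spans 1.66 Å to 1.77 Å over the card's middle eight tenths, is estimated at 1.68 Å and calculated at 1.65 Å.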